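The bond that turns is a single bond between two ring systems, and these notes follow it in a pair of molecules. First drawing: `c1cc2n[n:4][n:2]([c:5]2[cH:7]c1)-[c:3]1[cH:8]cc(c[c:6]1[CH3:1])-c1nc2c(s1)cc(cc2)OC`, compound P. Its axis is N2-C3, which ties a ring nitrogen of a benzotriazole to a benzene ring; opposite C3, that benzene ring carries a benzothiazole with a methoxy group on its benzo ring. Second drawing: `c12c(N(CCC)CCC)c([n:10][c:14]([c:17]2[cH:12]ccc1)-[c:11]1[cH:18]cc(Cl)c[c:15]1[CH3:16])C`, compound Q. Its axis is C11-C14, which ties a benzene ring with a chlorine opposite C11 to an isoquinoline, and the nitrogen-containing ring of that isoquinoline also bears a methyl group and a dipropylamino group. The step, each time, is a biaryl-type turn through the plane. Along the way only the turn about the axis happens, and each molecule ends as it is drawn at the start. OrbMol v2 (a neural network potential) yielded both geometries and energies.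

Here is what is alike at the two axes: a benzene ring sits on one end, a fused system on the other, and the fused system meets the axis through its nitrogen-containing ring. Here is what differs: in compound P that ring has five members and its axis atom is a nitrogen, N2, whereas in compound Q it has six members and its axis atom is a carbon, C14. Of the four atoms beside the axis of compound P, N4 is bare, C5 belongs to a fused ring, C8 bears a hydrogen and C6 bears a methyl group. Of the four atoms beside the axis of compound Q, C17 belongs to a fused ring, N10 is bare, C15 bears a methyl group and C18 bears a hydrogen. Those neighbours decide who meets whom on the way through. At the saddle point C5 of compound P faces C8 and N4 faces C6. Going through the plane brings C15 of compound Q past N10 and C18 past C17. Does a fused edge on a six-membered ring, with H12 aimed at the passing hydrogen, cost more than the same kind of edge on a five-membered ring?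

Geometry next, compound P first. The angle between the two ring planes of compound P is about 55° in the first minimum, 0° in the transition state and about 55° in the second minimum. The torsion C5-N2-C3-C6 of compound P measures 180° at the saddle point. Where C5 of compound P passes C8, H7···H8 closes to 1.77 Å at the transition state. On the edge where N4 of compound P faces C6, the closest contact at the saddle point is N4···H1 at 2.50 Å. N2-C3 of compound P moves from 1.42 Å through 1.43 Å at the transition state to 1.42 Å. Same walk for the other drawing. At the saddle point the twist about C11-C14 of compound Q comes to 11°; it is about 65° in the first minimum and about 65° in the second minimum. The torsion angle C15-C11-C14-C17 of compound Q measures 166° at the transition state. At the transition state, where C15 of compound Q meets N10, H16···N10 is down to 2.42 Å. Where C18 of compound Q passes C17, the nearest approach is H18···H12 at 1.63 Å. At the saddle point C11-C14 of compound Q comes to 1.51 Å; it is 1.49 Å in the first minimum and 1.49 Å in the second minimum. Energies come last in my notes. Barriers count from the starting form, as gas-phase electronic energy. The calculation gives a barrier of 6.8 kcal/mol for compound P and a 15.4 kcal/mol barrier for compound Q. Each barrier comes from one starting conformer only. The end minus the start of compound P is 0.0 kcal/mol, too little to call one the lower. The end of compound Q lies at 0.0 kcal/mol against the start, which counts as level. From compound P to compound Q the barrier goes up by 8.6 kcal/mol. The angle N2-C3-C6 of compound P moves from 120° through 123° at the transition state to 120°. The molecules differ in more than the groups beside the axis. In these drawings that covers the benzothiazole with its methoxy group in compound P, and the chlorine and the dipropylamino group in compound Q. The angle C18-C11-C14 of compound Q moves from 119° through 122° at the saddle to 119°. A single way over the top was found per molecule, and others may exist. Note to self: every angle, distance and energy above comes from that same single source. The potential approximates ωB97M-V/def2-TZVPD.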